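`CC(C)[C:9]([C:3](C)=[O:5])=[C:6]=[O:7].C[C:1](C(F)(F)F)=[O:10]>>CC(C)[C:9]1=[C:3](C)[O:5][C@@:1](C)(C(F)(F)F)[O:10][C:6]1=[O:7]`

`C[C:3](=[O:5])[C:9](c1ccccn1)=[C:6]=[O:7].C[C:1](C(F)(F)F)=[O:10]>>C[C:3]1=[C:9](c2ccccn2)[C:6](=[O:7])[O:10][C@:1](C)(C(F)(F)F)[O:5]1`

One class holds both reactions shown: taken from left to right as drawn, either one is a [4+2] cycloaddition of an alpha-oxoketene with a carbonyl compound to a 1,3-dioxin-4-one.

Both the isopropyl member and the 2-pyridyl member have the same ketone as one molecule of the left-hand side: its carbonyl carbon C1 bears a methyl group and a trifluoromethyl group, and O10 is its carbonyl oxygen. The other molecule of the left-hand side is built, in both members, around C9, which is joined to the acetyl carbon C3, with its oxygen O5, and by a double bond to the ketene carbon C6, which carries O7. The right-hand side of each member is one molecule holding a six-membered ring. That ring runs through C9, C3, O5, C1, O10 and C6. Two bonds are new on the right-hand side of both members: O5-C1 forms and C6-O10 forms. No pair of atoms bonded on the left-hand side is parted on the right-hand side. O5-C3, C9-C6 and C1-O10 each drop to a single bond, and C3-C9 rises to a double bond. The one group that is changed stands on C9: an isopropyl group in the isopropyl member, a 2-pyridyl group, attached through the ring carbon next to its nitrogen, in the 2-pyridyl member. C9 is no end of either new bond. Both sides hold the group on C9, whose bonds to C3 and C6 change, and C6 is an end of the new bond C6-O10.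

For both members the reaction energy is taken between the separate, relaxed molecules of the two sides, right-hand side less left-hand side; the level B3LYP-D3(BJ)/def2-SVP and electronic energy are common to the four reaction energies; lower means further towards the negative; at 1.0 kcal/mol or less apart, two reaction energies are too close to call; the structures of reactants and products were optimised once, in the gas phase, and both media use them.

In the gas phase the reaction energy of the isopropyl member is -32.4 kcal/mol and that of the 2-pyridyl member -30.8 kcal/mol; the isopropyl member's reaction energy is the lower of the two, by 1.6 kcal/mol.

In a conductor-like polarizable continuum model of toluene, -30.9 kcal/mol is computed as the reaction energy of the isopropyl member, -29.5 kcal/mol as that of the 2-pyridyl member; the two differ by 1.4 kcal/mol, with the isopropyl member the lower.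

The difference, the 2-pyridyl member's reaction energy less the isopropyl member's, is what a formal exchange would cost or give: the 2-pyridyl member's reaction forwards together with the isopropyl member's backwards.

As the medium changes, the isopropyl member's reaction energy shifts by +1.5 kcal/mol, the 2-pyridyl member's by +1.3 kcal/mol; the difference between the two changes by 0.2 kcal/mol, from +1.6 kcal/mol to +1.4 kcal/mol.

From 468 reactions of this class 824 pairs were formed and counted: this change of medium shifts a reaction energy by 0.9 kcal/mol and the difference within a pair by 0.3 kcal/mol, median sizes; in eight pairs out of ten the difference changes by at most 0.6 kcal/mol; a lower member can be named in the gas phase in 551 pairs: in the conductor-like model of toluene the same member is lower in 524, the other in none, and the call is too close in 27; that count includes this pair.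

If the pair is a new one of this class, take the difference as it stands in the gas phase and use that value in the conductor-like model of toluene: eight pairs out of ten stay within 0.6 kcal/mol; the ranking is kept in 524 of 551 ranked pairs; for a single reaction energy the median shift is 0.9 kcal/mol, two times the difference's 0.3 kcal/mol or more; the counts compare one setting with the other and give no verdict on the continuum model.

The rule, applied to this pair, misses by 0.2 kcal/mol, within the 0.6 kcal/mol allowed; the isopropyl member stays the lower member, in the gas phase and in the conductor-like model of toluene.

How often such an estimate holds was counted on some computed cases of the class; for further cases it may hold less often.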